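`C[c:2]1[n:1][cH:10][cH:6][n:5][n:7]1.C[C:9](C1CC1)=[CH2:3]>>C[C@:2]12[N:1]=[CH:10][C@H:6]([N:5]=[N:7]1)[CH2:3][C@@:9]2(C)C1CC1`

`C[c:2]1[n:1][cH:10][cH:6][n:5][n:7]1.C[C:9](C)=[CH2:3]>>C[C@:2]12[N:1]=[CH:10][C@H:6]([N:5]=[N:7]1)[CH2:3][C:9]2(C)C`

Taken from left to right as drawn, each of the two reactions is a Diels-Alder reaction of an azine with an alkene or allene.

The cyclopropyl member and the methyl member share one partner on the left-hand side: a six-membered ring of C2, N1, C10, C6, N5 and N7, with a methyl group on C2. Beside it, each member has an alkene whose double bond joins the methylene carbon C3 to C9. The right-hand side of each member is a single bicyclic molecule. Its bridgeheads are C2 and C6, linked by three two-atom bridges: N1 and C10, N7 and N5, C3 and C9. Two bonds are new on this side, C2-C9 and C6-C3. No bonded pair of atoms on the left-hand side has lost its connection. C9-C3 drops to a single bond, as do C2-N7, C2-N1, N5-C6 and C10-C6. N7-N5 rises to a double bond, and N1-C10 rises to a double bond. The one changed group stands on C9: a cyclopropyl group in the cyclopropyl member, a methyl group in the methyl member. On the left-hand side it sits on an alkene carbon, and on the right-hand side on a ring carbon bonded to C2 and C3. On both sides, then, it sits directly on an atom whose bonds change.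

A reaction energy is, for both members, the difference between the separate, relaxed molecules of the two sides, left-hand side subtracted from right-hand side; what is compared throughout is the reaction energy at B3LYP-D3(BJ)/def2-SVP in the gas phase; neither kind of energy has structures of its own: structures and harmonic frequencies are those of B3LYP-D3(BJ)/def2-SVP; reaction energies are ranked with their signs, the more negative being the lower, and not ranked at 1.0 kcal/mol or less apart; each free energy is that of ideal gases at 1 atm and 298.15 K; two molecules end as one in both reactions: translation and rotation are given up for vibration, a loss of entropy that the free energy counts and the electronic energy does not.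

In electronic energy the cyclopropyl member shows a reaction energy of -10.2 kcal/mol, the methyl member one of -11.2 kcal/mol; with a difference of 1.0 kcal/mol no lower member is named.

The cyclopropyl member has a reaction energy of 9.7 kcal/mol in free energy, the methyl member one of 8.2 kcal/mol, so that the methyl member lies 1.5 kcal/mol lower.

Subtracting the cyclopropyl member's reaction energy from the methyl member's gives the energy of a formal exchange: the methyl member's reaction forwards, the cyclopropyl member's backwards.

The step from electronic energy to free energy changes the reaction energy of the cyclopropyl member by +19.9 kcal/mol and that of the methyl member by +19.4 kcal/mol; with its sign, the difference is -1.0 kcal/mol before and -1.5 kcal/mol after the change, 0.5 kcal/mol apart.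

The count for this class covers 319 pairs built from 277 reactions: 0.6 kcal/mol is the median size of a difference's change, 18.9 kcal/mol that of a reaction energy's shift; in eight pairs out of ten the change is 1.1 kcal/mol or less; a lower member is named in electronic energy in 233 pairs; in free energy that member stays lower in 213, gives way in none, and the call is too close in 20; this pair was itself counted for the class.

Given a further pair from this class, the difference in free energy can be put equal to the one in electronic energy, a rule that is off by 1.1 kcal/mol or less eight times out of ten; the ranking is kept in 213 of 233 ranked pairs; for a single reaction energy the median shift is 18.9 kcal/mol: at least twice a difference's 0.6 kcal/mol; whether the harmonic treatment is right in itself, these counts do not say.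

Carried over unchanged, this pair's difference would be off by 0.5 kcal/mol, within the 1.1 kcal/mol allowed; in electronic energy no lower member can be named, while in free energy the methyl member lies lower.

How often such an estimate holds was counted on some computed cases of the class; for further cases it may hold less often.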